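In `COCC[C:9](C)=[O+:1][BH-:5](C)C>>COCC[C@@H:9](C)[O:1][B:5](C)C`, the bond to be made is H5-C9 and the bond to be broken is B5-H5. The step drawn here, read from left to right, is a hydride shift from boron to carbon in the Lewis adduct of a borane and a carbonyl compound. The reactant is one molecule, an adduct in which B5 is bonded to O1. Its carbonyl part is a ketone: C9 carries a double bond to O1, a methyl group and a chain of two methylene groups that ends in a methoxy group. Its borane part is dimethylborane: B5 carries O1, H5 and two methyl groups, four substituents in all. The formal charges are drawn on the two atoms of that link, positive on O1 and negative on B5, and the molecule as a whole is neutral. C9 is three-coordinate as drawn and bears no hydrogen atom, while H5 is the one hydrogen atom on boron. B5 and C9 are both neighbours of O1, and H5 stands on B5. The methoxy oxygen carries no label, and none of its bonds changes. No ring is drawn in either molecule. In the product, the former H5 is bonded to C9, and C9-O1 drops to a single bond. C9 now bears four different substituents, the former H5, O1, the methyl group and the methoxy-bearing chain, and is drawn as a stereocentre with one defined configuration. B5 bears three substituents, O1 and two methyl groups, and the product carries no formal charges. On geometries from B3LYP-D3(BJ)/def2-SVP throughout: electronic energies in the gas phase, with barriers from the reactant at its lowest located minimum. 12.8 kcal/mol at M06-2X/def2-TZVP, 13.0 kcal/mol at ωB97M-V/def2-TZVP: this step's barrier moves by +0.2 kcal/mol between the two. Eight of ten of the 120 steps of its class computed alike show a move between -0.3 kcal/mol and +0.4 kcal/mol, with a median of 0.0 kcal/mol: this step lies inside that span. A small median move, 0.0 kcal/mol: what counts on a next step of this class computed alike is the allowance, 0.4 kcal/mol around the barrier at M06-2X/def2-TZVP with the median added: it held in eight of ten or more of these steps. This step's own sum, 12.8 kcal/mol, misses its barrier at ωB97M-V/def2-TZVP by 0.2 kcal/mol: within the allowance; with nothing added the two barriers lie 0.2 kcal/mol apart; this step is one of the 120 steps counted.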